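Start from the ring on the left of `O=[C:2]1[CH2:4][C:3](Br)=[CH:5][C@@H:8](c2ccccc2)[O:1]1>>O=[C:2]=[O:1].Br[C:3](=[CH2:4])/[CH:5]=[CH:8]\c1ccccc1`. It has six ring atoms: O1, C2, C4, C3, C5 and C8. C2 is the carbonyl carbon, joined to the ring oxygen O1 and to the methylene carbon C4. C3 stands next to that methylene and carries the bromine; it is double-bonded to C5, which carries one hydrogen. C8 carries the phenyl group, one hydrogen and O1, and it is the one stereocentre in the ring.

Now read across to the right side. C4-C2 breaks and C8-O1 breaks. C2, O1 and the carbonyl oxygen leave as carbon dioxide. C4-C3 rises to a double bond, C5-C8 rises to a double bond, O1-C2 rises to a double bond, and C3-C5 drops to a single bond. The bromine stays on C3, the phenyl group stays on C8, and the six-membered ring is gone: one molecule becomes two. The step drawn here, read from left to right, is a retro-hetero-Diels-Alder loss of carbon dioxide from a 3,6-dihydro-2-pyranone to a diene.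

Both sides and the saddle point between them were optimised at B3LYP-D3(BJ)/def2-SVP in the gas phase, and that is the one set of structures here. Every other level in these notes is a single point on those same structures. So, for later: how high is the saddle point above the ring, and how much does that number differ from level to level? What does the reaction energy come to at each level, and what sign does it carry? What follows is electronic energy at B3LYP-D3(BJ)/def2-SVP in the gas phase wherever nothing else is named, with each barrier counted from the reactant at its lowest located minimum.

Shifts come first in these notes, each against the geometry's own level. Keep the basis set: set against B3LYP-D3(BJ)/def2-SVP, B3LYP/def2-SVP//B3LYP-D3(BJ)/def2-SVP raises the barrier, counted from the reactant at its lowest located minimum, by 1.5 kcal/mol, both in electronic energy in the gas phase. Keep the functional and swap the basis set: set against B3LYP-D3(BJ)/def2-SVP, B3LYP-D3(BJ)/def2-TZVP//B3LYP-D3(BJ)/def2-SVP lowers the barrier, counted from the reactant at its lowest located minimum, by 2.7 kcal/mol, both in electronic energy in the gas phase. The next three levels differ from the geometry's own level in functional and in basis set alike. For the first of these three, set against B3LYP-D3(BJ)/def2-SVP, M06-2X/def2-TZVP//B3LYP-D3(BJ)/def2-SVP raises the barrier, counted from the reactant at its lowest located minimum, by 8.5 kcal/mol, both in electronic energy in the gas phase. For the second, set against B3LYP-D3(BJ)/def2-SVP, PBE0-D3(BJ)/def2-TZVP//B3LYP-D3(BJ)/def2-SVP raises the barrier, counted from the reactant at its lowest located minimum, by 3.5 kcal/mol, both in electronic energy in the gas phase. For the third, set against B3LYP-D3(BJ)/def2-SVP, ωB97M-V/def2-TZVP//B3LYP-D3(BJ)/def2-SVP raises the barrier, counted from the reactant at its lowest located minimum, by 8.1 kcal/mol, both in electronic energy in the gas phase.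

With the shifts noted, now the heights themselves, in the same order of levels. Keeping the structures of the saddle point and of the minima on both sides as B3LYP-D3(BJ)/def2-SVP gave them, the barrier in electronic energy above the reactant at its lowest located minimum in the gas phase is 36.7 kcal/mol at B3LYP-D3(BJ)/def2-SVP, 38.2 kcal/mol at B3LYP/def2-SVP, 34.0 kcal/mol at B3LYP-D3(BJ)/def2-TZVP, 45.2 kcal/mol at M06-2X/def2-TZVP, 40.2 kcal/mol at PBE0-D3(BJ)/def2-TZVP and 44.8 kcal/mol at ωB97M-V/def2-TZVP.

Now the reaction energies, same order again, for carbon dioxide plus the diene against the ring. The step carries a 2.9 kcal/mol reaction energy in electronic energy between the separate, relaxed molecules of the two sides at B3LYP-D3(BJ)/def2-SVP in the gas phase. Next comes a -1.8 kcal/mol reaction energy in electronic energy between the separate, relaxed molecules of the two sides at B3LYP/def2-SVP//B3LYP-D3(BJ)/def2-SVP in the gas phase. Then stands a -3.5 kcal/mol reaction energy in electronic energy between the separate, relaxed molecules of the two sides at B3LYP-D3(BJ)/def2-TZVP//B3LYP-D3(BJ)/def2-SVP in the gas phase. The fourth entry in my notes is a 2.0 kcal/mol reaction energy in electronic energy between the separate, relaxed molecules of the two sides at M06-2X/def2-TZVP//B3LYP-D3(BJ)/def2-SVP in the gas phase. The fifth is a 5.0 kcal/mol reaction energy in electronic energy between the separate, relaxed molecules of the two sides at PBE0-D3(BJ)/def2-TZVP//B3LYP-D3(BJ)/def2-SVP in the gas phase. The row closes with a 3.1 kcal/mol reaction energy in electronic energy between the separate, relaxed molecules of the two sides at ωB97M-V/def2-TZVP//B3LYP-D3(BJ)/def2-SVP in the gas phase.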